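`O=[N+]([O-])/[CH:7]=[CH:6]/[CH:9]=[CH2:5].O=C1OC[CH:8]=[CH:3]1>>O=C1OC[C@H:8]2[CH2:5][CH:9]=[CH:6][C@H:7]([N+](=O)[O-])[C@@H:3]12`

`C/[CH:7]=[CH:6]/[CH:9]=[CH2:5].O=C1OC[CH:8]=[CH:3]1>>C[C@@H:7]1[CH:6]=[CH:9][CH2:5][C@H:8]2COC(=O)[C@@H:3]12`

The two reactions drawn here belong to one class: read from left to right, each is a Diels-Alder reaction.

One group separates the two reactions: the nitro member carries a nitro group on C7 of its diene, and the methyl member carries a methyl group on that same carbon. Otherwise the two dienes are the same: a chain of four carbons, C5, C9, C6 and C7, with one double bond between C5 and C9 and another between C6 and C7. C5 is a bare methylene end. The partner in both reactions is one unsaturated lactone, a five-membered ring of the carbonyl carbon, the ring oxygen, a methylene carbon, C8 and C3. C3 and C8 share the double bond, and C3 stands next to the carbonyl carbon.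

Two bonds form in each reaction: C5-C8 and C7-C3. No bond breaks outright. C5-C9 drops to a single bond, C6-C7 drops to a single bond, C8-C3 drops to a single bond, and C9-C6 rises to a double bond. The changed group therefore stands directly on an atom that gains a bond.

Each product is a six-membered carbon ring of C5, C9, C6, C7, C3 and C8, fused to the lactone along C3-C8. Its one ring double bond lies between C9 and C6, and C7 still bears the nitro or methyl group.

Both members' barriers are counted from the separated molecules; the energies at both levels rest on the geometries optimised at B3LYP-D3(BJ)/def2-SVP; two barriers that lie 1.0 kcal/mol or less apart count as too close to call; the barriers are told in electronic energy, in the gas phase. Each member's transition state is the exo one; the endo paths are not compared here.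

At B3LYP-D3(BJ)/def2-SVP the barrier is 15.9 kcal/mol for the nitro member and 11.8 kcal/mol for the methyl member: the methyl member has the lower one, by 4.1 kcal/mol.

At B3LYP-D3(BJ)/def2-TZVP one finds a barrier of 20.8 kcal/mol for the nitro member and of 16.3 kcal/mol for the methyl member, a gap of 4.5 kcal/mol with the methyl member as the lower.

From B3LYP-D3(BJ)/def2-SVP to B3LYP-D3(BJ)/def2-TZVP the nitro member's barrier moves by +4.9 kcal/mol and the methyl member's by +4.5 kcal/mol; with its sign, as the methyl member's barrier less the nitro member's, the gap reads -4.1 kcal/mol and then -4.5 kcal/mol: a move of 0.4 kcal/mol.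

For the 3,505 pairs counted in this class, which 3,749 reactions make up, a barrier's move has a median size of 4.1 kcal/mol, a gap's move one of 0.3 kcal/mol, and eight of ten gaps move by no more than 0.7 kcal/mol; where the gap is called at B3LYP-D3(BJ)/def2-SVP, in 2,051 pairs, the order holds at B3LYP-D3(BJ)/def2-TZVP in 1,809, turns in 2 and is too close to call in 240; this pair is among those counted.

For a further pair of this class, the gap at B3LYP-D3(BJ)/def2-TZVP is usually found within 0.7 kcal/mol of the gap at B3LYP-D3(BJ)/def2-SVP; a single barrier is another matter: its median move, 4.1 kcal/mol, is at least twice the gap's, 0.3 kcal/mol; these numbers leave aside how near either level comes to the truth.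

This pair's own move of the gap, 0.4 kcal/mol, lies within the 0.7 kcal/mol of eight in ten; and the order stands: the lower barrier is the methyl member's at B3LYP-D3(BJ)/def2-SVP and at B3LYP-D3(BJ)/def2-TZVP.

How often such an estimate holds was counted on some computed cases of the class; for further cases it may hold less often.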